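Notes on one step. What the forecaster could see: the two structures, the bonds that change, the level, the medium and the question asked. What it could not see: any number of the calculation.

The reaction as drawn: `c1ccc(-c2c[cH:2][cH:8][cH:11][c:1]2[O:9][CH2:7][CH:10]=[CH2:6])nc1>>C1=C(c2ccccn2)[C:1](=[O:9])[C@H:11]([CH2:6][CH:10]=[CH2:7])[CH:8]=[CH:2]1`. The step drawn here, read from left to right, is a Claisen-type [3,3]-sigmatropic rearrangement of an allyl vinyl or allyl aryl ether, sulfide or amine.

Read the left side atom by atom. O9 sits on the ring carbon C1 and carries the allyl chain: C7 on oxygen, then C10, then C6 at the free end. C1 has two ring neighbours: C11, which bears a hydrogen, and a carbon that bears a pyridine ring. On the right side, C1 is a ketone carbon, and C11 bears a hydrogen plus the allyl chain, now attached through C6. So C11-C6 forms, O9-C7 breaks, C1-O9 rises to a double bond, C7-C10 rises to a double bond and C10-C6 drops to a single bond.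

The forecaster pictured a single cyclic shift, with O9-C7 stretching as C6 reaches down to C11. It reasoned that a boat arrangement would give poorer overlap in the new bond and more repulsion between the allyl end and the ring. The forecaster argued that the ring would give up its aromatic stabilisation on the way to a less stable product. It expected these features to raise the barrier over a simple aliphatic case. The forecaster thought the pyridine ring would have a small electronic effect on the step. It reasoned that lone-pair donation from oxygen into the ring would ease the cleavage and keep the stretch of the breaking bond moderate. The forming bond was expected to stay long at the saddle point. The forecaster concluded that bond making and bond breaking would keep pace, which would make the transition state central.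

Now the calculation. Its saddle point is a boat, with six of the labelled atoms in the ring.

On the forming side, the optimised structures show a C11-C6 distance of 1.57 Å at the product end of the path and a C11-C6 distance of 2.32 Å at the transition state. The forecast of 2.28 Å for C11-C6 turned out 0.04 Å too short, which counts as a hit.

The breaking side has an O9-C7 distance of 1.42 Å at the reactant end of the path and an O9-C7 distance of 2.24 Å at the transition state. The forecast of 1.96 Å for O9-C7 turned out 0.28 Å too short.

Lengths alone leave open how far each bond has come. By bond order is meant the Wiberg bond order in the IAO basis, by charge the IAO charge, at B3LYP-D3(BJ)/def2-SVP. The saddle point carries a bond order of 0.31 for C11-C6 at the transition state and a bond order of 0.23 for O9-C7. Around the ring it also has a bond order of 1.46 for C1-O9, a bond order of 1.53 for C7-C10 and a bond order of 1.44 for C10-C6. As for progress, C11-C6 stands at 34% of its change in bond order, and O9-C7 stands at 75% of its change in bond order. Bond breaking thus runs ahead of bond making, against the forecaster's guess that the two would keep pace. The two forming and breaking bonds have made 54% of their change in bond order on average. The blind forecast that the transition state would be central holds: the transition state is central.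

Within that, at the transition state, O9-C7 is further along than C11-C6. Along the path O9-C7 changes before C11-C6. The path runs in one stage, with a synchronicity of 0.62 at the transition state.

Heights come at the end of these notes. Unless something else is named, barriers are counted from the minimum at the reactant end of the path and given in enthalpy, in the gas phase, at ωB97M-V/def2-TZVP//B3LYP-D3(BJ)/def2-SVP. The calculation assigns the step a reaction energy that comes to 7.8 kcal/mol between the minima at the two ends of the path, in enthalpy at ωB97M-V/def2-TZVP//B3LYP-D3(BJ)/def2-SVP in the gas phase. On the height of the climb, with the saddle point and the minima on both sides kept as optimised at B3LYP-D3(BJ)/def2-SVP, the barrier in enthalpy above the minimum at the reactant end of the path in the gas phase comes to 31.4 kcal/mol at B3LYP-D3(BJ)/def2-SVP, 30.0 kcal/mol at B3LYP-D3(BJ)/def2-TZVP, 39.7 kcal/mol at M06-2X/6-311+G(d,p), 35.5 kcal/mol at PBE0-D3(BJ)/def2-SVP and 39.9 kcal/mol at ωB97M-V/def2-TZVP. The blind forecast of 37.5 kcal/mol for the barrier in enthalpy above the minimum at the reactant end of the path at ωB97M-V/def2-TZVP//B3LYP-D3(BJ)/def2-SVP in the gas phase turned out 2.4 kcal/mol too low.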